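I begin with the step as drawn: `c1c(ccc([N+](=O)[O-])c1)CN1CCN(Cc2ccc([cH:9][c:6]([O:7][C:1](C)(C)[CH:3]=[CH2:4])c2=O)C(C)C)CC1>>CC(C)C1[C@@H:9]([C:6](=[O:7])C(C(CN2CCN(Cc3ccc(cc3)[N+]([O-])=O)CC2)=CC=1)=O)[CH2:4][CH:3]=[C:1](C)C`.

The forecaster pictured one concerted shift of the allyl unit from O7 to C9.

What happens here is a Claisen shift of an allyl aryl ether.

I read the drawing myself before going on. The ring has seven atoms. C1-O7 breaks. C4-C9 forms. C3-C1 becomes double. C4-C3 becomes single. O7-C6 turns into a double bond. In the product the ring holds two neighbouring carbonyl groups, and C9 carries a hydrogen and the new chain. The isopropyl group is drawn unchanged. So is the long side chain, with its six-membered ring of two nitrogens and its nitrophenyl group. I commit to that reading and move on.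

Two methyl groups sit on C1. The forecaster judged them to matter most. The forecaster reasoned that they would stabilise positive charge at C1 and weaken the carbon-oxygen bond. The forecaster expected cleavage to be further along than bond formation. The forecaster pictured a transition state with considerable allyl cation and ring anion character. The forecaster thought the ring carbonyl would help by delocalising negative charge on the departing oxygen. The forecaster expected a long C4-C9 contact because the terminal carbon would only have to reach a ring carbon of moderate nucleophilicity.

Now the height of the barrier. The forecaster reasoned that this ring would have less stabilisation to lose than a phenyl ring. The forecaster argued that three features should each lower the barrier: the weaker ring stabilisation, the tertiary allylic carbon and the polarised leaving group. The forecaster expected C1-O7 to be stretched and C4-C9 to remain the longer of the two contacts at the saddle point.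

I turn to the calculation.

Geometries and energies were taken from a neural network potential named OrbMol v2.

First the convention: the zero is the starting minimum, in gas-phase electronic energy.

I want the overall energy of the step, and it has a reaction energy of -9.0 kcal/mol, between the two end minima.

The climb itself comes out as a 27.6 kcal/mol barrier. The path was followed from a single starting conformer.

The blind guess of 26.0 kcal/mol for the barrier lay 1.6 kcal/mol too low.

Next I look inside the saddle point. For the bonds, the Wiberg bond orders stem from GFN2-xTB.

In the allyl unit I find a bond order of 1.37 for C3-C1 at the transition state and a bond order of 1.53 for C4-C3.

On the ring side stand a bond order of 1.27 for C6-C9 and a bond order of 1.50 for O7-C6.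

The two bonds that break and form carry a bond order of 0.26 for C1-O7 and a bond order of 0.30 for C4-C9.

Lengths now, with the oxygen side taken up here. The reactant has C1-O7 of length 1.46 Å in the path's first minimum, and the saddle point has C1-O7 measuring 2.10 Å at the transition state.

The guess of 2.35 Å for C1-O7 ended up 0.25 Å too long.

One contact remains. The product has C4-C9 of length 1.54 Å in the path's last minimum, and the saddle point has C4-C9 measuring 2.27 Å at the transition state.

The forecast of 2.50 Å for C4-C9 came out 0.23 Å too long. The potential was fitted to ωB97M-V/def2-TZVPD. A correction fitted to DFT on like steps lowered the energy of the saddle point by three tenths of a kcal/mol.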